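The forecaster looked at `O=[C:7]1[CH2:5]/[C:6](=C/Cc2ccccc2)[O:1]1>>O=[C:7]=[O:1].C(Cc1ccccc1)=[C:6]=[CH2:5]` and thought of a four-membered ring that would split into two halves.

The step drawn here, read from left to right, is a loss of carbon dioxide from a 4-alkylidene beta-lactone to an allene.

What does the drawing hold? The ring of the reactant has four atoms. Going round it one meets C5, C6, O1 and C7. C7 is the carbonyl carbon and keeps its outer oxygen. C5 is a methylene that joins C7 to C6. C6 carries the exocyclic double bond, and the carbon at the far end of that bond bears a benzyl group. Read from left to right, C5-C7 and O1-C6 break. C7-O1 rises to a double bond, and C5-C6 rises to a double bond. So C7 and O1 leave with the outer oxygen as carbon dioxide, while C5 and C6 stay with the exocyclic carbon in the allene.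

How high should the climb be? The forecaster reasoned that two ring sigma bonds would have to loosen before the two new pi systems could form. It expected a barrier to be paid for that loosening.

Which bond should stretch further? The forecaster reasoned that O1-C6 would be stiffened by conjugation with the exocyclic double bond. It expected C5-C7 to stretch more readily. C5-C7 should then be the longer of the two at the transition state.

Where on the path should the saddle point lie? The forecaster judged that both bonds would be stretched yet unbroken there. It thought that building an allene out of a ring carbon would hold the transition state near the middle. The forecaster concluded that the transition state would be central.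

The calculation now takes over. The saddle point of this step has a single imaginary frequency of 750i cm-1.

How high does that saddle point stand? The level is ωB97M-V/def2-TZVP//B3LYP-D3(BJ)/def2-SVP in the gas phase and the energies are given in electronic energy, unless something else is named; a barrier is counted from the reactant at its lowest located minimum. In the calculation, with the saddle point and the minima on both sides kept as optimised at B3LYP-D3(BJ)/def2-SVP, the barrier in electronic energy above the reactant at its lowest located minimum in the gas phase comes to 44.3 kcal/mol at B3LYP-D3(BJ)/def2-SVP, 44.8 kcal/mol at B3LYP/6-31G(d), 43.4 kcal/mol at B3LYP-D3(BJ)/6-31G(d), 51.9 kcal/mol at M06-2X/6-31G(d) and 48.7 kcal/mol at ωB97M-V/def2-TZVP. The blind forecast of 35.0 kcal/mol for the barrier in electronic energy above the reactant at its lowest located minimum at ωB97M-V/def2-TZVP//B3LYP-D3(BJ)/def2-SVP in the gas phase came out 13.7 kcal/mol too low.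

How much does a surrounding continuum touch that climb? For the first solvent, going from the gas phase to a conductor-like polarizable continuum model of acetonitrile at B3LYP-D3(BJ)/def2-SVP, in electronic energy, lowers the barrier, counted from the reactant at its lowest located minimum, by 2.9 kcal/mol. In a second model of that solvent, going from the gas phase to the SMD (solvation model based on density) continuum model of acetonitrile at B3LYP-D3(BJ)/def2-SVP, in electronic energy, lowers the barrier, counted from the reactant at its lowest located minimum, by 2.3 kcal/mol. For another solvent, going from the gas phase to a conductor-like polarizable continuum model of toluene at B3LYP-D3(BJ)/def2-SVP, in electronic energy, lowers the barrier, counted from the reactant at its lowest located minimum, by 1.5 kcal/mol. In the second model of this one, going from the gas phase to the SMD (solvation model based on density) continuum model of toluene at B3LYP-D3(BJ)/def2-SVP, in electronic energy, moves the barrier, counted from the reactant at its lowest located minimum, by 0.8 kcal/mol, which counts as about the same.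

And the whole step, from the ring to the two separate molecules? The calculation assigns it a 1.9 kcal/mol reaction energy in electronic energy between the separate, relaxed molecules of the two sides at ωB97M-V/def2-TZVP//B3LYP-D3(BJ)/def2-SVP in the gas phase.

Now the carbon-carbon ring bond. The computed path has C5-C7 measuring 1.53 Å at the reactant end of the path, and then C5-C7 measuring 1.76 Å at the transition state. The forecast of 2.10 Å for C5-C7 came out 0.34 Å too long.

The carbon-oxygen ring bond comes next. Here the path has O1-C6 measuring 1.41 Å at the reactant end of the path, and then O1-C6 measuring 2.18 Å at the transition state. The forecast of 1.90 Å for O1-C6 came out 0.28 Å too short.

What do the atoms of the ring carry? The charges are IAO charges and the bond orders are of Wiberg's kind, in the IAO basis, at B3LYP-D3(BJ)/def2-SVP. O1 has -0.34 e on O1 at the reactant end of the path, and then -0.54 e on O1 at the transition state. C7 has 0.53 e on C7 at the reactant end of the path, and then 0.59 e on C7 at the transition state.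

How far have the bonds travelled at the saddle point? The two ring bonds that break stand at a C5-C7 bond order of 0.58 and an O1-C6 bond order of 0.18. Their neighbours in the ring show a C5-C6 bond order of 1.29 and a C7-O1 bond order of 1.47. C5-C7 has covered 39% of the way to its product bond order, and O1-C6 has covered 81% of the way to its product bond order. At the transition state, O1-C6 is further along than C5-C7, and along the path O1-C6 changes before C5-C7. The motion at the saddle point divides as well: of the stretching of the two breaking bonds in the imaginary mode, C5-C7 makes up 61%. The calculation rates the pair with a synchronicity of 0.65 at the transition state. The path runs in one stage.

One question remains, the place of the saddle point on the path. The two breaking bonds have made 60% of their change in bond order on average at the transition state. The blind forecast that the transition state would be central holds: the saddle point is central.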